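In `N[NH:1][C@H:7](N)[NH:4][CH3:5]>>[H]/[N:4]=[CH:7]/N.N[NH:1][CH3:5]`, C5-N1 has to be made, C5-N4 and C7-N1 have to be broken, and C7-N4 rises to a double bond. The bonds that change in this step: a carbon-nitrogen bond forms, two carbon-nitrogen bonds break and a carbon-nitrogen single bond becomes a double bond; the members of its class, steps that start from one molecule, drawn from a public data set and recomputed here, share this pattern. In the steps of one class the same bonds change and the same ones share an atom; the members have at most 10 non-hydrogen atoms. The single reactant, `N[NH:1][C@H:7](N)[NH:4][CH3:5]`, is an open chain built on C7, a stereocentre that carries one hydrogen and three nitrogens: an amino group, N1 and N4. N1 is the inner nitrogen of a hydrazine unit and carries one hydrogen and a terminal amino group. N4 carries one hydrogen and the methyl group whose carbon is C5. In the drawn reactant, three bonds separate C5 from N1, along the path through N4 and C7. At the saddle point, the reacting atoms C5, N1, C7 and N4 form a ring of four atoms. Two molecules result. In `[H]/[N:4]=[CH:7]/N`, the new double bond joins C7 to N4; C7 now bears one hydrogen, the amino group and N4, and is no longer a stereocentre. In `[CH3:5][NH:1]N`, the new bond joins C5 to N1, and N1 now bears the methyl group, one hydrogen and the terminal amino group. On geometries from B3LYP-D3(BJ)/def2-SVP throughout: electronic energies in the gas phase, with barriers from the minimum at the reactant end of the path. The barrier of this step: 81.4 kcal/mol at B3LYP-D3(BJ)/def2-SVP; 84.9 kcal/mol at ωB97M-V/def2-TZVP; the move, +3.5 kcal/mol. For that change the class's median is +0.1 kcal/mol over 162 steps computed alike; eight of ten lie between -2.4 kcal/mol and +4.5 kcal/mol; this step lies inside that span. Between B3LYP-D3(BJ)/def2-SVP and ωB97M-V/def2-TZVP the class's median move is small, +0.1 kcal/mol: on a next step of this class computed alike it is the allowance that counts: 4.4 kcal/mol around the barrier at B3LYP-D3(BJ)/def2-SVP with the median added, as in eight of ten or more of these steps. This step's own two misses: 3.5 kcal/mol with nothing added, 3.4 kcal/mol with the median added (81.5 kcal/mol against 84.9 kcal/mol); the second is within the allowance. This step belongs to the 162 steps counted.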